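Two bonds have to form in `COC(=O)[c:7]1c(=O)o[cH:8][cH:6][cH:3]1.c1coc([CH:4]=[CH2:2])n1>>COC(=O)[C@@:7]12C(=O)O[C@@H:8]([CH:6]=[CH:3]1)[C@H:4](c1ncco1)[CH2:2]2`: C7-C2 and C8-C4. Nothing has to break outright. The remaining changes sit in the drawn double bonds. C7-C3 drops to a single bond. C6-C8 drops to a single bond. C3-C6 rises to a double bond. C2-C4 drops to a single bond.

Now I place the groups. C7 carries the ester group. C8 is the ring carbon bonded to the ring oxygen. On the other partner, C2 is the methylene end and C4 carries the oxazole ring. I trace the product next. C7 and C8 are joined by three bridges of two atoms each: the carbonyl carbon with the ring oxygen, C3-C6, and C2-C4.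

As drawn, from left to right, this step is a Diels-Alder reaction of a 2-pyrone with an alkene.

Now my questions. How high is the climb to the saddle point? Does that height stay put when I change the method on the same geometries? What does a continuum solvent do to it? Where does the step end? I take them in that order.

I settle the convention now: barriers are counted from the separated molecules; unless something else is named they are given in electronic energy, in the gas phase, at ωB97M-V/def2-TZVP//B3LYP-D3(BJ)/def2-SVP. This step has a barrier in electronic energy above the separated molecules at ωB97M-V/def2-TZVP//B3LYP-D3(BJ)/def2-SVP in the gas phase that comes to 18.1 kcal/mol.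

That is one number for one saddle point. I keep the structures fixed and change only the method. Side by side, the barrier in electronic energy above the separated molecules in the gas phase, always with the saddle point and the minima on both sides as optimised at B3LYP-D3(BJ)/def2-SVP, comes to 14.3 kcal/mol at B3LYP-D3(BJ)/def2-SVP, 19.2 kcal/mol at B3LYP-D3(BJ)/def2-TZVP, 15.6 kcal/mol at M06-2X/6-311+G(d,p) and 18.1 kcal/mol at ωB97M-V/def2-TZVP.

Now I take each shift against the method of the optimisation. In the first comparison, going from B3LYP-D3(BJ)/def2-SVP to B3LYP-D3(BJ)/def2-TZVP//B3LYP-D3(BJ)/def2-SVP, in electronic energy in the gas phase, raises the barrier, counted from the separated molecules, by 4.9 kcal/mol. In the second, going from B3LYP-D3(BJ)/def2-SVP to M06-2X/6-311+G(d,p)//B3LYP-D3(BJ)/def2-SVP, in electronic energy in the gas phase, raises the barrier, counted from the separated molecules, by 1.3 kcal/mol.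

Next comes the medium, with two continuum models for each of two solvents. For the first solvent, going from the gas phase to a conductor-like polarizable continuum model of acetonitrile at B3LYP-D3(BJ)/def2-SVP, in electronic energy, raises the barrier, counted from the separated molecules, by 1.4 kcal/mol. With its other model, going from the gas phase to the SMD (solvation model based on density) continuum model of acetonitrile at B3LYP-D3(BJ)/def2-SVP, in electronic energy, moves the barrier, counted from the separated molecules, by 0.6 kcal/mol, which counts as about the same. For the second solvent, going from the gas phase to a conductor-like polarizable continuum model of toluene at B3LYP-D3(BJ)/def2-SVP, in electronic energy, moves the barrier, counted from the separated molecules, by 0.8 kcal/mol, which counts as about the same. With its other model, going from the gas phase to the SMD (solvation model based on density) continuum model of toluene at B3LYP-D3(BJ)/def2-SVP, in electronic energy, moves the barrier, counted from the separated molecules, by 0.7 kcal/mol, which counts as about the same.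

One question remains: where does the step lead? The step ends with a reaction energy in electronic energy between the minima at the two ends of the path at B3LYP-D3(BJ)/def2-SVP in the gas phase that comes to -11.1 kcal/mol. I also record a reaction energy in electronic energy between the minima at the two ends of the path at ωB97M-V/def2-TZVP//B3LYP-D3(BJ)/def2-SVP in the gas phase that comes to -20.5 kcal/mol.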